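Question: which bonds change in the step `CC[C@@H:4](Cc1ccccc1)[C:8](=O)[CH:9]=[N+:1]=[N-:6]>>CC[C@@H:4](Cc1ccccc1)[CH:9]=[C:8]=O.[N:1]#[N:6]`, and what barrier does it carry?

Answer: the reactant is a diazo ketone. C9 carries one hydrogen and the diazo group, with N1 bonded to C9 and N6 at the end of the group; as drawn, N1 bears the formal positive charge and N6 the formal negative one. C9 is bonded to the carbonyl carbon C8, whose oxygen is unlabelled. C8 is also bonded to C4, a stereocentre that carries a hydrogen, an ethyl group and a benzyl group. As drawn, from left to right, this step is a Wolff rearrangement.

One molecule goes in and two come out: the organic product `CC[C@H:4]([CH:9]=[C:8]=O)Cc1ccccc1` and dinitrogen `[N:1]#[N:6]`. Two bonds break. C9-N1 breaks, and N1 and N6 leave as dinitrogen; N1-N6 rises to a triple bond, and the two formal charges are gone. C4-C8 breaks as well, and the new bond C4-C9 forms, which moves C4 from C8 onto the neighbouring C9. C8-C9, drawn single in the reactant, rises to a double bond. What is new in the product is a ketene unit: C9 now bears C4, its hydrogen and the double bond to C8, and C8 bears C9 and the oxygen. C4 keeps its hydrogen, its ethyl group and its benzyl group, and the labelled structures give it the same handedness on both sides, with C9 in the place of C8. The phenyl ring of the benzyl group takes no part in these bond changes.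

On geometries from B3LYP-D3(BJ)/def2-SVP throughout: electronic energies in the gas phase, with barriers from the reactant at its lowest located minimum. -8.4 kcal/mol: by so much this step's barrier moves from B3LYP-D3(BJ)/def2-SVP, 50.1 kcal/mol, to ωB97M-V/def2-TZVP, 41.7 kcal/mol. Eight of ten of the 97 steps of its class computed alike show a move between -11.1 kcal/mol and -8.2 kcal/mol, with a median of -10.2 kcal/mol: this step lies inside that span. The barrier at B3LYP-D3(BJ)/def2-SVP with the class's median added came within 2.0 kcal/mol of the barrier at ωB97M-V/def2-TZVP in eight of ten or more of these steps: allow for as much on a next step of the class. For this step too the sum came within the allowance: 39.9 kcal/mol, 1.8 kcal/mol from its barrier at ωB97M-V/def2-TZVP.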